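Where between the two starting molecules and the products does the saddle point of this step sit? The drawn step: `OC[c:1]1nc[cH:2][n:4][n:3]1.Fc1ccc(C[C:8]#[CH:7])cc1>>OC[c:1]1nc[cH:2][cH:7][c:8]1Cc1ccc(F)cc1.[N:4]#[N:3]`. Here partner A is `OC[c:1]1nc[cH:2][n:4][n:3]1`, which bears C1, C2, N3 and N4, and partner B is `[CH:7]#[C:8]Cc1ccc(F)cc1`, which bears C7 and C8. As drawn, from left to right, this step is a Diels-Alder reaction of a triazine or pyridazine with an alkyne in which dinitrogen leaves in the same kinetic step. From the saddle point the path followed at this level leads down to the aromatic ring and dinitrogen; at the bicyclic adduct's geometry, far below the saddle point, it crosses a nearly flat shelf, falling only a little, without stopping at a minimum: on this path cycloaddition and loss of dinitrogen are one step.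

Reading the drawing: partner A is a six-membered ring with three nitrogens, and partner B is a terminal alkyne. C1 carries the hydroxymethyl group and is bonded to N3, while C2 carries only hydrogen and is bonded to N4. On the alkyne, C7 carries only hydrogen and C8 carries a methylene linked to a fluorophenyl ring. C1-C8 and C2-C7 form, C1-N3 and N4-C2 break, and N3 and N4 leave as dinitrogen. C1 and C8 each bear a group, so that new bond joins two substituted carbons, while C2-C7 joins two carbons that carry hydrogen. Open questions: do the two new bonds come along evenly? Have the ring bonds started to go at the saddle point? Which partner gives electrons, and what does bending each one cost?

Geometry now. A convention for these notes: by bond order is meant the Wiberg bond order in the IAO basis, by charge the IAO charge, at B3LYP-D3(BJ)/def2-SVP. For the new bonds, C1-C8 at the transition state, 2.32 Å, is longer than C2-C7, 2.05 Å. In bond order, the bond order of C1-C8 at the transition state, 0.29, is smaller than that of C2-C7, 0.41. Now the ring bonds. The start of the path has C1-N3 at 1.34 Å at the reactant end of the path and N4-C2 at 1.33 Å. At the saddle point, C1-N3 at the transition state, 1.38 Å, and N4-C2, 1.38 Å, are about the same.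

How far has each come? C1-C8 has made 21% of its change in bond order at the transition state, and C2-C7 has made 29% of its change in bond order. For the ring bonds, C1-N3 has made 14% of its change in bond order, and N4-C2 has made 18% of its change in bond order. On average the four forming and breaking bonds stand at 20% of their change in bond order, and the transition state is early.

What about the sequence along the path? Along the path C1-C8 changes before C1-N3, and along the path N4-C2 lags behind C2-C7. Between the ring bonds, along the path N4-C2 and C1-N3 change together. The path runs in two stages through a single transition state, with no minimum between them. Which atoms move in the crossing itself? The optimised structure has a single imaginary frequency of 514i cm-1. In that mode, C2-C7 makes up 59% of the stretching of the four forming and breaking bonds in the imaginary mode, and C1-C8 makes up 38% of the stretching of the four forming and breaking bonds in the imaginary mode.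

Now to energies, with a convention to keep in mind: unless something else is named, an energy here is an enthalpy at ωB97X-D/def2-SVP on geometries from B3LYP-D3(BJ)/def2-SVP in the gas phase and a barrier is counted from the complex of the two partners. Which partner gives electrons? The gap from the HOMO of partner B to the LUMO of partner A at B3LYP-D3(BJ)/def2-SVP, 4.2 eV, is smaller than the gap from the HOMO of partner A to the LUMO of partner B at B3LYP-D3(BJ)/def2-SVP, 6.3 eV. Partner B has given up 0.07 e of charge at the transition state, and partner A has taken up 0.07 e of charge at the transition state.

What does bending each partner cost? The electronic distortion energy of partner A at B3LYP-D3(BJ)/def2-SVP in the gas phase, 22.4 kcal/mol, is larger than that of partner B, 14.4 kcal/mol. Against that stands an electronic interaction energy of -21.1 kcal/mol between the two distorted partners at the transition state at B3LYP-D3(BJ)/def2-SVP in the gas phase. The 22.4 kcal/mol of electronic energy to distort partner A, the 14.4 kcal/mol of electronic energy to distort partner B and the electronic interaction energy of -21.1 kcal/mol between them add up to the barrier of 15.7 kcal/mol in electronic energy above the separated molecules at B3LYP-D3(BJ)/def2-SVP in the gas phase.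

How high is the step? The calculation gives a barrier that comes to 28.7 kcal/mol in enthalpy above the complex of the two partners at ωB97X-D/def2-SVP//B3LYP-D3(BJ)/def2-SVP in the gas phase. And where does it end? The path closes with a reaction energy of -91.5 kcal/mol in enthalpy between the minima at the two ends of the path at ωB97X-D/def2-SVP//B3LYP-D3(BJ)/def2-SVP in the gas phase.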